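Bonds to make and break, read off `CS[C:5](=[S:8])[O:7][CH2:3][CH2:2]C(F)(F)C(F)(F)F>>CS[C:5]([SH:8])=[O:7].FC(F)(F)C(F)(F)[CH:2]=[CH2:3]`: H2-S8 forms, H2-C2 and C3-O7 break. As drawn, from left to right, this step is a Chugaev elimination. Note to self: one molecule on the left, `CSC(=S)OCCC(F)(F)C(F)(F)F`, and two on the right, `CSC(=O)S` and `C=CC(F)(F)C(F)(F)F`.

Start at C5, the carbon in the middle of the left-hand molecule. It has three neighbours: S8 by a double bond, O7 by a single bond, and the sulfur of a methylthio group by a single bond. None of the bonds of that methylthio group is on my list of changes, and it stays on C5 throughout. O7 has two neighbours, C5 and C3. C3 is a methylene carbon. Its neighbour C2 is a methylene carbon too, with H2 as one of its two hydrogens. The other hydrogen stays put. The remaining substituent on C2 is a pentafluoroethyl group: two fluorines on the carbon bonded to C2, three on the terminal carbon. Neither C3 nor C2 bears a fluorine itself, and no bond inside that group changes.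

Mind the chain of atoms: S8, C5, O7, C3, C2, H2. S8 and H2 are its two ends, and the H2-S8 bond joins them. At the saddle point these reacting atoms form a ring of six atoms.

Now what is new. O7-C5 rises to a double bond and C5-S8 drops to a single bond. C5 now bears O7 as a carbonyl oxygen, and S8 bears the former H2 as a thiol hydrogen. C2-C3 rises to a double bond: the second product is a terminal alkene, with C3 as its methylene end and C2 bearing one hydrogen and the pentafluoroethyl group.

Both barriers count from the reactant at its lowest located minimum, at B3LYP-D3(BJ)/def2-SVP, with geometries and harmonic frequencies of that level, as an ideal gas at 298.15 K and 1 atm; in this class one molecule passes through the saddle point. Added here are the changes in zero-point energy and thermal enthalpy and the entropy term, which is minus the temperature times the change in entropy. A correction of -6.2 kcal/mol leads from 40.1 kcal/mol in electronic energy to 33.9 kcal/mol in free energy. By itself the entropy term is -1.0 kcal/mol: on one molecule's way to the saddle point, translation and nearly all rotation stay as they were. Over 109 counted reactions of the class: a median of -4.8 kcal/mol, -5.9 kcal/mol to -3.2 kcal/mol for four in five; here it lies under that range. A margin of 1.6 kcal/mol around the electronic barrier less 4.8 kcal/mol took in at least four in five of these reactions: keep it for a further reaction. 40.1 kcal/mol less 4.8 kcal/mol leaves 35.3 kcal/mol; computed: 33.9 kcal/mol; the gap, 1.4 kcal/mol, lies inside the margin; the margin is the longer of that range's two sides from the median, so a reaction beyond the end nearer the median can still lie inside it.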